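We begin with the frontier orbital energies of the two molecules in front of you, and for that you need to know who they are: partner A is `O=[C:5]=[C:3](Cl)Cl`, which bears C3 and C5, and partner B is `[CH:8]#[C:2]C(C)(C)C(=O)C(F)(F)F`, which bears C2 and C8. Energies are given in electronic energy with zero-point energy at ωB97M-V/def2-TZVP//B3LYP-D3(BJ)/def2-SVP in the gas phase and a barrier is counted from the complex of the two partners, unless something else is named. Partner A has the HOMO of partner A at -6.5 eV at B3LYP-D3(BJ)/def2-SVP and the LUMO of partner A at -2.6 eV at B3LYP-D3(BJ)/def2-SVP. Partner B has the HOMO of partner B at -7.5 eV at B3LYP-D3(BJ)/def2-SVP and the LUMO of partner B at -1.9 eV at B3LYP-D3(BJ)/def2-SVP. Which pairing of a filled with an empty orbital lies closer? Here you have the answer: the gap from the HOMO of partner A to the LUMO of partner B at B3LYP-D3(BJ)/def2-SVP, 4.6 eV, is smaller than the gap from the HOMO of partner B to the LUMO of partner A at B3LYP-D3(BJ)/def2-SVP, 4.9 eV.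

Now look at the step as drawn: `O=[C:5]=[C:3](Cl)Cl.CC(C)(C(=O)C(F)(F)F)[C:2]#[CH:8]>>CC(C)(C(=O)C(F)(F)F)[C:2]1=[CH:8][C:3](Cl)(Cl)[C:5]1=O`. The step drawn here, read from left to right, is a [2+2] cycloaddition of a ketene with an alkyne to a cyclobutenone. What do you read off the labels? Two bonds form, C3-C8 and C5-C2. C3 carries two chlorine atoms, and C5 carries the oxygen. On the alkyne, C8 carries a hydrogen, while C2 carries a carbon with two methyl groups and a carbonyl group, and that carbonyl group bears a trifluoromethyl group. In the product, C3-C5 drops to a single bond, and C2-C8 drops from a triple to a double bond. The product has a four-membered ring.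

So here is the open question for you: do the two new bonds grow in step, or does one of them run ahead? The charges are IAO charges and the bond orders are of Wiberg's kind, in the IAO basis, at B3LYP-D3(BJ)/def2-SVP. The optimised saddle point has lengths of 2.82 Å for C3-C8 and 1.76 Å for C5-C2 at the transition state. In terms of bond order, you find a C5-C2 bond order of 0.51 and a C3-C8 bond order of 0.13. Put as progress, C5-C2 has made 51% of its change in bond order, and C3-C8 has made 12% of its change in bond order. C5-C2 is further along than C3-C8 at the transition state. Where on the path are we? On average the two forming bonds stand at 32% of their change in bond order at the transition state, and this is an early transition state.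

Which way has charge moved by this point? Partner A has taken up 0.25 e of charge at the transition state, and partner B has given up 0.25 e of charge at the transition state. And what does it cost to bend each molecule into shape? The electronic distortion energy of partner B at B3LYP-D3(BJ)/def2-SVP in the gas phase, 6.8 kcal/mol, is smaller than that of partner A, 25.9 kcal/mol. Set beside those costs, the calculation has an electronic interaction energy of -22.6 kcal/mol between the two distorted partners at the transition state at B3LYP-D3(BJ)/def2-SVP in the gas phase.

Only now do we ask how high the climb is. It comes out as a barrier of 22.2 kcal/mol above the complex of the two partners, in electronic energy with zero-point energy at ωB97M-V/def2-TZVP//B3LYP-D3(BJ)/def2-SVP in the gas phase. And where does the step end? You arrive at a -47.5 kcal/mol reaction energy between the minima at the two ends of the path, in electronic energy with zero-point energy at ωB97M-V/def2-TZVP//B3LYP-D3(BJ)/def2-SVP in the gas phase.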